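In `C[c:5]1[n:8][n:6][n:9](-c2ccoc2)[n:2]1>>C[C:5]#[N+:2][N-:9]c1ccoc1.[N:8]#[N:6]`, a methyl group sits on C5 and a furan ring sits on N9. As drawn, from left to right, this step is a loss of dinitrogen from a 2,5-disubstituted tetrazole to a nitrile imine.

What surrounds those two groups in the reactant? Its central ring has five atoms, one carbon and four nitrogens. Read round the ring, they run C5, N8, N6, N9, N2 and back to C5. C5 thus has N8 and N2 as ring neighbours, and N9 has N6 and N2. N2 stands between the two substituted atoms, and N8, N6 and N2 carry no substituent. The furan ring is a second five-membered ring with one oxygen, and it is attached to N9 through a ring carbon that has no bond to that oxygen.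

Which bonds have to change? Two bonds break in the same step, C5-N8 and N9-N6. These are the two ring bonds that tie the pair N8 and N6 to the rest of the ring. N6-N8 remains as the one link between those two atoms, and it is drawn as a triple bond in the departing dinitrogen. No bond of the methyl group or of the furan ring is among the changes, and no hydrogen moves.

What is new in the other product? An open chain of C5, N2 and N9 stands where the ring stood, with C5-N2 drawn as a triple bond. C5 bears the methyl group, N2 bears a formal positive charge, and N9 bears a formal negative charge and the furan ring.

Electronic energies in the gas phase, barriers from the minimum at the reactant end of the path; both levels on geometries from B3LYP-D3(BJ)/def2-SVP. At M06-2X/def2-TZVP this step's barrier is 46.0 kcal/mol, at ωB97M-V/def2-TZVP 47.1 kcal/mol: a move by +1.1 kcal/mol. Over 40 steps of the class, computed alike, that change has a median of +1.3 kcal/mol; its middle eight tenths run from +0.4 kcal/mol to +1.5 kcal/mol: this step lies inside that span. In eight of ten or more of these steps the class's median, added to the barrier at M06-2X/def2-TZVP, gave the barrier at ωB97M-V/def2-TZVP to within 0.9 kcal/mol: on a next step of the class computed alike allow for that much. For this step too the sum came within the allowance: 47.3 kcal/mol, 0.2 kcal/mol from its barrier at ωB97M-V/def2-TZVP.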